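`C[C:3](=[O:5])[C@@H:2](c1ccncc1)[SiH:1](C)C`

Si1-O5 has to form and Si1-C2 has to break in this reaction: `C[C:3](=[O:5])[C@@H:2](c1ccncc1)[SiH:1](C)C>>C/[C:3]([O:5][SiH:1](C)C)=[CH:2]/c1ccncc1`. The step drawn here, read from left to right, is a 1,3-shift of a silyl group from carbon to oxygen. On the left stands a methyl ketone: C3 carries the methyl group and the carbonyl oxygen O5, and its third bond runs to C2. C2 is a stereocentre with four different partners: one hydrogen, C3, Si1, and a pyridine ring joined through the ring carbon opposite the ring nitrogen. Si1 belongs to a dimethylsilyl group, with two methyl groups and one hydrogen on silicon. On the right stands a silyl enol ether, and C2 is a stereocentre no longer. Si1-O5 is the new bond on this side, and Si1-C2 is gone. C2-C3 rises to a double bond, and C3-O5 drops to a single bond. O5 now has two partners, C3 and Si1. In the drawing, the methyl group on C3 and the pyridine ring on C2 stand on opposite sides of the C2-C3 double bond, which places O5 and the ring on the same side. Only the level of the energy changes: the geometries are those of B3LYP-D3(BJ)/def2-SVP; the energies are electronic, in the gas phase; by reaction energy is meant the difference between the reactant and the product, each at its lowest located minimum. From B3LYP/def2-SVP to B3LYP-D3(BJ)/def2-SVP this step's reaction energy goes from -14.2 kcal/mol to -10.5 kcal/mol; the shift is +3.7 kcal/mol. Over 203 counted steps of this class, the median shift is +1.4 kcal/mol and eight of ten fall between +0.2 kcal/mol and +2.8 kcal/mol; this step, one of those counted, lies over that span. As to a further step of the class, its reaction energy at B3LYP/def2-SVP plus 1.4 kcal/mol stands for the one at B3LYP-D3(BJ)/def2-SVP, give or take 1.4 kcal/mol, as far as that span reaches from the median; the margin tells how well the one level can stand in for the other in this class, not how accurate either is. Worked on this step, -14.2 kcal/mol plus 1.4 kcal/mol makes -12.8 kcal/mol, against -10.5 kcal/mol at B3LYP-D3(BJ)/def2-SVP; the difference, 2.3 kcal/mol, is outside the margin.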